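What can be read off the drawings before any number is asked for? The first member is `NN(O)[NH:9][CH2:5][O:2][CH3:8]`, the second `ON[NH:9][CH2:5][O:2][CH3:8]`. In both, N9 is bonded to the methylene carbon C5, C5 to the ether oxygen O2, and O2 to the methyl carbon C8. The step drawn is `NN(O)[NH:9][CH2:5][O:2][CH3:8]>>[O:2]=[CH2:5].NN(O)[NH:9][CH3:8]` for the first and `ON[NH:9][CH2:5][O:2][CH3:8]>>[O:2]=[CH2:5].ON[NH:9][CH3:8]` for the second. C8-N9 forms, C8-O2 breaks, C5-N9 breaks, and C5-O2 rises to a double bond. The reacting atoms form a ring of four atoms at the transition state.

Where does the change sit? It sits on the nitrogen next to N9, one atom off an atom that both takes on a bond and gives one up. In the hydroxyamino member that neighbouring nitrogen bears a hydroxyl group and a hydrogen. In the 1-hydroxyhydrazinyl member an amino group stands in place of that hydrogen.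

What would one make of this from the structures alone? The forecaster reasoned that the extra amino group would pull electron density from N9 by induction. It reasoned that this should steady the negative charge it pictured on N9 at the saddle point. The forecaster thought the amino group might also reach toward O2 there, and that the reactant would profit from such a contact to a smaller degree. Against this, it reasoned that an N9 poorer in electrons would attack C8 less well, so it expected only a small net effect. On balance the forecaster expected the 1-hydroxyhydrazinyl member to have the lower barrier by a small margin.

What has to be fixed before an energy can be named? The convention: barriers are counted from the reactant as the data set optimised it on its own; unless something else is named they are given in electronic energy, in the gas phase, at B3LYP-D3/TZVP. The energies are the RGD1 data set's own, at B3LYP-D3/TZVP; the set assigned each saddle point to its reaction with a trained classifier and reports no path followed from any of them at a DFT level; bond orders and charges are ours, at B3LYP-D3(BJ)/def2-SVP on the data set's geometries. On which barrier stands where: the blind forecast that the 1-hydroxyhydrazinyl member would have the lower barrier holds: the barrier in electronic energy at B3LYP-D3/TZVP in the gas phase (above the reactant as the data set optimised it on its own) for the 1-hydroxyhydrazinyl member, 68.8 kcal/mol, is lower than that for the hydroxyamino member, 73.6 kcal/mol. From one member to the other, the barrier in electronic energy at B3LYP-D3/TZVP in the gas phase (above the reactant as the data set optimised it on its own) of the 1-hydroxyhydrazinyl member lies 4.8 kcal/mol below that of the hydroxyamino member. As to the size of that gap, the blind forecast of 2.0 kcal/mol for the gap by which the 1-hydroxyhydrazinyl member would lie below the other, both barriers taken in electronic energy at B3LYP-D3/TZVP in the gas phase (above the reactant as the data set optimised it on its own), came out 2.8 kcal/mol too small.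

Where does each step come out? Across the two product sides, the reaction energy in electronic energy at B3LYP-D3/TZVP in the gas phase (between the molecules of the two sides, each as the data set optimised it on its own) for the hydroxyamino member, 12.6 kcal/mol, is higher than that for the 1-hydroxyhydrazinyl member, 9.1 kcal/mol.

What do the two saddle points show? One more convention is needed: bond orders are Wiberg bond orders in the IAO basis and charges are IAO charges, at B3LYP-D3(BJ)/def2-SVP on the data set's geometries. On position, the transition state is early in both members. The varied group stands next to N9, and the bonds to ask about are those at N9. In the 1-hydroxyhydrazinyl case C8-N9 is further along than C5-N9 at the transition state of the 1-hydroxyhydrazinyl member, and C8-O2 is further along than C5-N9 at the transition state of the 1-hydroxyhydrazinyl member. The other saddle point is asked the same question: at the transition state of the hydroxyamino member, C5-N9 is less advanced than C8-N9, and at the transition state of the hydroxyamino member, C5-N9 is less advanced than C8-O2. Set side by side, the two members are about the same in the share of its change in bond order that C8-N9 has made, the share of its change in bond order that C8-O2 has made, the share of its change in bond order that C5-N9 has made, the charge on C8, the charge on O2, the charge on C5 and the charge on N9, all at the transition state.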